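What could the forecaster see, and what was hidden from it? It saw the two drawn structures, `C/[N:4]=[C:6](\C)[N:1](C)[CH:2](C)O` and `C/N=C(/C)N(C)[C@@H](C)O`, the list of bonds that change, and the method to be used. It saw no length, no bond order and no energy.

What do the drawings alone say? In the reactant, C2 carries a methyl group and a hydroxyl group and is bonded to N1. N1 is singly bonded to C6, and C6 is doubly bonded to N4. In the product, C2 is bonded to N4, and the double bond of C6 goes to N1. Between the two pictures, C2-N4 forms and C2-N1 breaks. The four atoms C2, N1, C6 and N4 make up the ring of the transition state.

What did the forecaster make of this? The forecaster reasoned that the two sides are much the same compound with its substituents exchanged, so that the transition state should sit symmetrically between them. It expected equal partial bonds from C2 to both nitrogen atoms. The forecaster thought that a shift of a saturated carbon in a four-centred arrangement would be costly. It reasoned that the hydroxyl and methyl groups on C2 could support a cation-like carbon, and that N4 should be ready to attack with its lone pair. From this it expected two stretched carbon-nitrogen contacts of the same length, and it expected a barrier softened by that help.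

Whose numbers come next, and what do they mean? The saddle point and the energies, at B3LYP-D3/TZVP, come from the RGD1 data set, which assigned the saddle point to this reaction with a trained classifier and reports no path followed from it at a DFT level; ours, on the data set's geometries, are the bond orders and charges, at B3LYP-D3(BJ)/def2-SVP. For the energies, what follows is electronic energy at B3LYP-D3/TZVP in the gas phase wherever nothing else is named, with each barrier counted from the reactant as the data set optimised it on its own.

How long are the two contacts of C2 at the saddle point? The calculation gives lengths of 2.38 Å for C2-N4 and 2.24 Å for C2-N1 at the transition state. How much bonding do they carry? A definition is needed for that: the charges are IAO charges and the bond orders are of Wiberg's kind, in the IAO basis, at B3LYP-D3(BJ)/def2-SVP on the data set's geometries. With it the calculation gives a bond order of 0.26 for C2-N4 at the transition state and a bond order of 0.33 for C2-N1. On how far each has come: C2-N4 has made 26% of its change in bond order, and C2-N1 has made 67% of its change in bond order. The mean is the number that speaks to the position: on average the two forming and breaking bonds stand at 47% of their change in bond order. What does the migrating carbon carry? The calculation puts 0.25 e on C2, beside -0.41 e on N1 and -0.38 e on N4.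

How high is the saddle point? The calculation gives a barrier of 61.4 kcal/mol in electronic energy at B3LYP-D3/TZVP in the gas phase (above the reactant as the data set optimised it on its own). How do the two sides compare? It gives a reaction energy in electronic energy at B3LYP-D3/TZVP in the gas phase (between the molecules of the two sides, each as the data set optimised it on its own) that comes to 0.0 kcal/mol. The way back then has a 61.4 kcal/mol reverse barrier in electronic energy at B3LYP-D3/TZVP in the gas phase (above the product as the data set optimised it on its own).

Now the verdicts, item by item. On the forming bond: the blind forecast of 2.15 Å for C2-N4 at the transition state came out 0.23 Å too short. On the breaking bond: the forecast of 2.15 Å for C2-N1 came out 0.09 Å too short, which counts as a hit. On the position of the saddle point: the blind forecast that the transition state would be central holds: this is a central transition state. On the height: the blind forecast of 38.0 kcal/mol for the barrier in electronic energy at B3LYP-D3/TZVP in the gas phase (above the reactant as the data set optimised it on its own) came out 23.4 kcal/mol too low.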